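`COC(=O)[CH:6]=[N+:2]=[N-:7].C/[N:8]=[CH:3]/CCC#N`

Five reacting atoms, C6, N2, N7, N8 and C3, make up the ring in which the bonds change at the saddle point of this step, drawn in full as `COC(=O)[CH:6]=[N+:2]=[N-:7].C/[N:8]=[CH:3]/CCC#N>>COC(=O)[C@H:6]1[N:2]=[N:7][N:8](C)[C@H:3]1CCC#N`. The step drawn here, read from left to right, is a 1,3-dipolar cycloaddition of a diazo compound to an imine.

The diazo compound is `COC(=O)[CH:6]=[N+:2]=[N-:7]`, methyl diazoacetate. Its carbon C6 carries one hydrogen and a methyl ester group. C6 is double-bonded to N2, which is double-bonded in turn to the end nitrogen N7. As drawn, N2 bears a formal positive charge and N7 a formal negative charge. The imine is `C/[N:8]=[CH:3]/CCC#N`. Its nitrogen N8 carries a methyl group and is double-bonded to C3. C3 carries one hydrogen and a chain of two methylene groups that ends in a cyano group. The ester group, the cyano group and the methyl group on N8 are drawn unchanged on both sides of the arrow.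

Two bonds form between the two molecules. C6-C3 is a new bond from the diazo carbon to the imine carbon, and N7-N8 is a new bond from the end nitrogen of the diazo unit to the imine nitrogen. In the same step C6-N2 drops to a single bond and C3-N8 drops to a single bond. N2-N7 is drawn as a double bond on both sides of the arrow.

The product, `COC(=O)[C@H:6]1[N:2]=[N:7][N:8](C)[C@H:3]1CCC#N`, holds a triazoline ring with the three nitrogens N2, N7 and N8 in a row. Both formal charges are gone, and C6, bearing the ester group, and C3, bearing the cyano-ending chain, are now drawn as stereocentres.

Both barriers count from the separated molecules, at B3LYP-D3(BJ)/def2-SVP in the gas phase, with geometries and harmonic frequencies of that level; in this class two molecules meet at the saddle point. The energy that vibrations keep at absolute zero, the zero-point energy, differs between starting point and saddle point: that difference is added. 19.6 kcal/mol in electronic energy, 21.0 kcal/mol with zero-point energy: a correction of +1.4 kcal/mol. In the 54 reactions counted for this class the median correction is +1.7 kcal/mol, four in five from +1.2 kcal/mol to +2.1 kcal/mol. A margin of 0.5 kcal/mol around the electronic barrier plus 1.7 kcal/mol took in at least four in five of these reactions: keep it for a further reaction. 19.6 kcal/mol plus 1.7 kcal/mol makes 21.3 kcal/mol; computed: 21.0 kcal/mol; the gap, 0.3 kcal/mol, lies inside the margin.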